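The forecaster thought of the boron on the lone saturated carbon of a five-membered ring. The structures behind that thought are these, with labels on the reacting atoms: `Clc1ccccc1[C:5]1=[CH:9][C@H:3]([B:4]2OCCO2)[CH:8]=[CH:1]1>>Clc1ccccc1[C:5]1=[CH:1][C@@H:8]([B:4]2OCCO2)[CH:3]=[CH:9]1`.

What can be read off the drawing? On the left, C3 is the saturated ring carbon. It carries B4, and B4 is held in a ring of its own by two oxygen atoms. C5 carries the chlorophenyl group on both sides of the arrow, with the chlorine on the aryl carbon next to the one bound to C5. The left side has its ring double bonds at C5-C9 and C8-C1. Across the arrow, B4-C3 breaks and B4-C8 forms. C3-C9 and C1-C5 rise to double bonds, while C8-C1 and C5-C9 drop to single bonds.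

As drawn, from left to right, this step is a [1,5]-sigmatropic shift of a boryl group around a cyclopentadiene ring.

The two sides of this step are mirror images of one molecule, which a drawing without stereo marks does not show: the step is degenerate.

How high should the climb be? The forecaster reasoned that the empty p orbital on boron would make the shift easy. That orbital was expected to interact with the delocalised ring system while the old bond loosened. The two oxygen atoms should donate into the same orbital and blunt it as an acceptor. The forecaster concluded that this would raise the barrier, but not dramatically.

Where on the path should the transition state lie? The chlorophenyl group would stay conjugated with a ring double bond on both sides. The forecaster inferred that the step would be essentially thermoneutral, and it judged that the transition state should be roughly midway along the path.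

How long should the two bonds to boron be at that point? The forecaster pictured the boron bridging C3 and C8 over the ring. Both partial bonds were expected to be stretched beyond a normal carbon-boron single bond. The forecaster mistakenly thought that the aryl group lay nearer C1 than C9, though it sits on C5, which is bonded directly to both. That supposed position should nudge B4-C8 to be a touch shorter than B4-C3, and the forecaster expected a nearly symmetric transition state.

What kind of path does the calculation find? The path has a single stage. Its saddle point has a single imaginary frequency of 381i cm-1.

How do the two ends compare in energy? Energies are given in free energy (harmonic, 1 atm) at M06-2X/def2-TZVP//B3LYP-D3(BJ)/def2-SVP in the gas phase and a barrier is counted from the minimum at the reactant end of the path, unless something else is named. For this pair of mirror-image molecules, the calculation reports a reaction energy of -0.1 kcal/mol at M06-2X/def2-TZVP//B3LYP-D3(BJ)/def2-SVP in the gas phase, in free energy (harmonic, 1 atm), between the minima at the two ends of the path.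

How high is the climb between them? The computed path has a 13.1 kcal/mol barrier at M06-2X/def2-TZVP//B3LYP-D3(BJ)/def2-SVP in the gas phase, in free energy (harmonic, 1 atm), above the minimum at the reactant end of the path. The blind forecast of 19.0 kcal/mol for the barrier in free energy (harmonic, 1 atm) above the minimum at the reactant end of the path at M06-2X/def2-TZVP//B3LYP-D3(BJ)/def2-SVP in the gas phase lies 5.9 kcal/mol over the calculated value.

What happens to the bond that boron gives up? The calculation has B4-C3 at 1.58 Å at the reactant end of the path and then B4-C3 at 1.78 Å at the transition state. The forecast of 2.17 Å for B4-C3 is 0.39 Å longer than the calculated value.

And the bond that boron makes? The optimised structures have B4-C8 at 1.58 Å at the product end of the path and B4-C8 at 1.76 Å at the transition state. The forecast of 2.13 Å for B4-C8 is 0.37 Å longer than the calculated value. Side by side, B4-C8 at the transition state, 1.76 Å, and B4-C3, 1.78 Å, are about the same.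

By bond order is meant the Wiberg bond order in the IAO basis, by charge the IAO charge, at B3LYP-D3(BJ)/def2-SVP. What do the atoms at the heart of the shift carry? For the boron, the calculation assigns a charge of 0.50 e on B4 at the reactant end of the path and a charge of 0.50 e on B4 at the transition state. The carbon that holds it on the left has a charge of -0.26 e on C3 at the reactant end of the path and a charge of -0.20 e on C3 at the transition state. The carbon that holds it on the right has a charge of -0.14 e on C8 at the reactant end of the path and a charge of -0.21 e on C8 at the transition state.

What does the ring look like at the saddle point? Two of its bonds appear as C3-C9 with a bond order of 1.32 and C1-C5 with a bond order of 1.41. Two others appear as C8-C1 with a bond order of 1.29 and C5-C9 with a bond order of 1.39.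

How does the motion divide between the two bonds to boron? B4-C8 makes up 46% of the stretching of the two forming and breaking bonds in the imaginary mode, and B4-C3 makes up 54% of the stretching of the two forming and breaking bonds in the imaginary mode.

How far along the path does the saddle point stand? The two bonds to boron appear there as B4-C8 with a bond order of 0.53 at the transition state and B4-C3 with a bond order of 0.49. B4-C8 has made 56% of its change in bond order, and B4-C3 has made 48% of its change in bond order. On average the two forming and breaking bonds stand at 52% of their change in bond order. The blind forecast that the transition state would be central holds: the saddle point is central.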